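`Clc1cccc([C:8]2=[CH:6][C@@H:3]([B:5]3OCCO3)[CH:7]=[CH:4]2)c1`

The five-membered carbon ring carries two substituents. C3 bears a hydrogen and the boryl group, whose boron atom B5 stands in a second five-membered ring with two oxygen atoms and two carbon atoms, and C8 bears a chlorophenyl group. The ring neighbours of C3 are C6 and C7; C6 is joined to C8 by a double bond, and C7 is joined to C4 by a double bond. The step as drawn is `Clc1cccc([C:8]2=[CH:6][C@@H:3]([B:5]3OCCO3)[CH:7]=[CH:4]2)c1>>Clc1cccc([C:8]2=[CH:4][C@H:7]([B:5]3OCCO3)[CH:3]=[CH:6]2)c1`. On the right-hand side B5 stands on C7, and C3 carries hydrogen alone. B5-C7 forms and B5-C3 breaks. C3-C6 and C4-C8 each rise to a double bond, while C7-C4 and C8-C6 each drop to a single bond. The step drawn here, read from left to right, is a [1,5]-sigmatropic shift of a boryl group around a cyclopentadiene ring. The two sides of this step are mirror images of one molecule, which a drawing without stereo marks does not show: the step is degenerate.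

The saddle point and the minima on both sides were optimised at B3LYP-D3(BJ)/def2-SVP, and three further levels are single points on those geometries. How high is the barrier to this shift, what reaction energy belongs to it, and how far do these numbers differ from level to level? Here the level is B3LYP-D3(BJ)/def2-SVP in the gas phase, energies are told in electronic energy and a barrier is measured from the reactant at its lowest located minimum, save where something else is named. The boryl shift faces a barrier that comes to 13.4 kcal/mol above the reactant at its lowest located minimum, in electronic energy at B3LYP-D3(BJ)/def2-SVP in the gas phase. The step also carries a reaction energy that comes to 0.0 kcal/mol between the reactant and the product, each at its lowest located minimum, in electronic energy at B3LYP-D3(BJ)/def2-SVP in the gas phase.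

The single points begin with B3LYP/6-31G(d). The step now faces a barrier that comes to 14.6 kcal/mol above the reactant at its lowest located minimum, in electronic energy at B3LYP/6-31G(d)//B3LYP-D3(BJ)/def2-SVP in the gas phase. Its companion number is a reaction energy that comes to 0.0 kcal/mol between the reactant and the product, each at its lowest located minimum, in electronic energy at B3LYP/6-31G(d)//B3LYP-D3(BJ)/def2-SVP in the gas phase. Set against B3LYP-D3(BJ)/def2-SVP, B3LYP/6-31G(d)//B3LYP-D3(BJ)/def2-SVP raises the barrier, counted from the reactant at its lowest located minimum, by 1.2 kcal/mol; both barriers are in electronic energy in the gas phase.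

The remaining two single points use one functional with two basis sets, ωB97X-D/6-311+G(d,p) and ωB97X-D/def2-TZVP. Taking the first of these, the step faces a barrier that comes to 14.3 kcal/mol above the reactant at its lowest located minimum, in electronic energy at ωB97X-D/6-311+G(d,p)//B3LYP-D3(BJ)/def2-SVP in the gas phase. Beside it stands a reaction energy that comes to 0.0 kcal/mol between the reactant and the product, each at its lowest located minimum, in electronic energy at ωB97X-D/6-311+G(d,p)//B3LYP-D3(BJ)/def2-SVP in the gas phase. Set against B3LYP-D3(BJ)/def2-SVP, ωB97X-D/6-311+G(d,p)//B3LYP-D3(BJ)/def2-SVP moves the barrier, counted from the reactant at its lowest located minimum, by 0.9 kcal/mol: the two values count as about the same; both barriers are in electronic energy in the gas phase. The second of the pair leaves the step with a barrier that comes to 14.0 kcal/mol above the reactant at its lowest located minimum, in electronic energy at ωB97X-D/def2-TZVP//B3LYP-D3(BJ)/def2-SVP in the gas phase. Next to that comes a reaction energy that comes to 0.0 kcal/mol between the reactant and the product, each at its lowest located minimum, in electronic energy at ωB97X-D/def2-TZVP//B3LYP-D3(BJ)/def2-SVP in the gas phase. Set against B3LYP-D3(BJ)/def2-SVP, ωB97X-D/def2-TZVP//B3LYP-D3(BJ)/def2-SVP moves the barrier, counted from the reactant at its lowest located minimum, by 0.6 kcal/mol: the two values count as about the same; both barriers are in electronic energy in the gas phase.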